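Across `C[C:2]#[N+:5][CH-:8][C:9](Cc1ccccc1)=[CH2:7]>>C[C:2]1=[N:5][CH:8]=[C:9](Cc2ccccc2)[CH2:7]1`, C2-C7 is the new bond to be made, and C2-N5, C8-C9 and C9-C7 are the bonds to be rewritten. The step drawn here, read from left to right, is a 1,5-electrocyclisation of a C-vinyl nitrile ylide. The reactant, `[CH2:7]=[C:9]([CH-:8][N+:5]#[C:2]C)Cc1ccccc1`, is an open-chain species with formal charges: N5 bears the positive charge and C8 the negative one. C2 carries a methyl group and is triply bonded to N5. C8 carries one hydrogen and links N5 to C9. C9 carries a benzyl group and is doubly bonded to C7, a terminal methylene carbon with two hydrogens. The product, `C[C:2]1=[N:5][CH:8]=[C:9](Cc2ccccc2)[CH2:7]1`, is a neutral five-membered ring, closed by C2-C7 and running through N5, C8 and C9, with nitrogen as its one heteroatom. C7 is the ring atom with two hydrogens, and C8 is the ring atom with one. None of the drawn bonds is broken. C2-N5 drops to a double bond, C9-C7 drops to a single bond, and C8-C9 rises to a double bond. All energies are electronic energies in the gas phase; each reaction energy is taken between the reactant and the product, each at its lowest located minimum; one set of geometries, optimised at B3LYP-D3(BJ)/def2-SVP, serves both levels. This step's reaction energy is -41.0 kcal/mol at B3LYP-D3(BJ)/def2-SVP and -40.1 kcal/mol at B3LYP-D3(BJ)/def2-TZVP: a shift of +0.9 kcal/mol. In this class, with 99 steps counted, the shift has its median at +1.2 kcal/mol; +0.6 kcal/mol to +1.9 kcal/mol holds eight of ten; this step, one of those counted, lies inside that span. For a further step in this class, the class's rule gives its reaction energy at B3LYP-D3(BJ)/def2-TZVP as the one at B3LYP-D3(BJ)/def2-SVP plus 1.2 kcal/mol; the margin is 0.7 kcal/mol, that span's farthest reach from its median; it is the shift's spread that the margin measures: how near either level comes to the true value is another matter. On this step: -41.0 kcal/mol plus 1.2 kcal/mol gives -39.8 kcal/mol, where B3LYP-D3(BJ)/def2-TZVP gives -40.1 kcal/mol, 0.3 kcal/mol away, inside the margin. This step's reaction energy is better taken from ωB97M-V/def2-TZVP, which on the same geometries gives -50.3 kcal/mol.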